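In `CC[C:9]#[N+:3][CH2-:2]`, an ethyl group sits on C9, C9 is joined by a triple bond to N3, which bears the formal positive charge, and N3 carries C2, a methylene end with the formal negative charge. In `COC(=O)C[C:8]#[CH:1]`, C1 is the terminal alkyne carbon and bears hydrogen, while its neighbour C8 carries a methylene group that links it to the methyl ester. These two molecules make up the ethyl member, drawn as `CC[C:9]#[N+:3][CH2-:2].COC(=O)C[C:8]#[CH:1]>>CC[C:9]1=[N:3][CH2:2][C:8](CC(=O)OC)=[CH:1]1`. Two bonds form, C9-C1 and C2-C8. The product `CC[C:9]1=[N:3][CH2:2][C:8](CC(=O)OC)=[CH:1]1` is drawn with a five-membered ring. C1-C8, triple in the alkyne, and C9-N3, triple in the dipole, are both double as drawn in the product. The same alkyne serves in all four members, and the same two bonds form in each.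

Only the group on C9 varies. It stands directly on a reacting atom, at the opposite end of the three-atom unit from C2. In place of ethyl, `[CH2-:2][N+:3]#[C:9]c1ccccc1` has a phenyl group, `[CH2-:2][N+:3]#[C:9]c1ccc(F)cc1` a 4-fluorophenyl group and `[CH:9]#[N+:3][CH2-:2]` a hydrogen atom. As drawn, the members fall into three groups. In the phenyl and 4-fluorophenyl members, a ring carbon is bonded to C9, and in the second of these the fluorine stands on the ring carbon opposite that one. The ethyl member has a saturated carbon on C9. The hydrogen member has no carbon group at that position.

From the structures alone, one would expect the group on C9 to order the barriers through its effect on the dipole. The forecaster reasoned that the dipole would react mainly by donating electron density into the alkyne. The forecaster argued that delocalizing the ylide would stabilize the reactant and make the transition state harder to reach. The forecaster judged that hydrogen would leave the least stabilized dipole and give the lowest barrier. The forecaster expected that ethyl would come second, with a weak inductive donation at C9. The phenyl group should spread the ylide charge into its ring and stabilize the separated dipole more than the transition state. That conjugation should put the phenyl member clearly above the alkyl case. The forecaster expected that the 4-fluorophenyl member would lie marginally above phenyl because the fluorine should draw electron density from the ring.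

Now the barriers. Energies are given in electronic energy at ωB97M-V/def2-TZVP//B3LYP-D3(BJ)/def2-SVP in the gas phase and a barrier is counted from the separated molecules, unless something else is named. The blind forecast that the barriers would rise in the order the hydrogen member, the ethyl member, the phenyl member and the 4-fluorophenyl member stays open: the calculation does not settle it: in rising order of the barrier in electronic energy above the separated molecules at ωB97M-V/def2-TZVP//B3LYP-D3(BJ)/def2-SVP in the gas phase: the phenyl member, 7.9 kcal/mol, and the 4-fluorophenyl member, 8.0 kcal/mol, and the ethyl member, 8.0 kcal/mol, and the hydrogen member, 8.5 kcal/mol, about the same. Across the four members the calculation spans a range of 0.6 kcal/mol between the lowest and the highest value of the barrier in electronic energy above the separated molecules at ωB97M-V/def2-TZVP//B3LYP-D3(BJ)/def2-SVP in the gas phase in the series. Beside it stands a range of 1.0 kcal/mol between the lowest and the highest value of the barrier in electronic energy above the separated molecules at B3LYP-D3(BJ)/def2-SVP in the gas phase in the series.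

What of the reaction energy? In rising order of the reaction energy in electronic energy between the separate, relaxed molecules of the two sides at ωB97M-V/def2-TZVP//B3LYP-D3(BJ)/def2-SVP in the gas phase: the phenyl member, -98.3 kcal/mol, and the 4-fluorophenyl member, -98.2 kcal/mol, and the ethyl member, -98.2 kcal/mol, about the same; the hydrogen member, -97.1 kcal/mol.

How long is the forming C2-C8 bond at the saddle point? In rising order of the length of C2-C8 at the transition state: the hydrogen member, 2.46 Å; the 4-fluorophenyl member, 2.52 Å, and the phenyl member, 2.54 Å, and the ethyl member, 2.55 Å, about the same.

The next quantity is the bond order. By bond order is meant the Wiberg bond order in the IAO basis, at B3LYP-D3(BJ)/def2-SVP. The transition state is early in all four members. Taking the members in turn, the two forming bonds have made 18% of their change in bond order on average at the transition state of the ethyl member, and at the transition state of the ethyl member, C2-C8 and C9-C1 are about equally far along. Among the members with a ring on C9, the two forming bonds have made 19% of their change in bond order on average at the transition state of the phenyl member, and C9-C1 and C2-C8 are about equally far along at the transition state of the phenyl member. Likewise, the two forming bonds have made 19% of their change in bond order on average at the transition state of the 4-fluorophenyl member, and at the transition state of the 4-fluorophenyl member, C2-C8 and C9-C1 are about equally far along. With hydrogen on C9, the two forming bonds have made 20% of their change in bond order on average at the transition state of the hydrogen member, and C2-C8 and C9-C1 are about equally far along at the transition state of the hydrogen member.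

How evenly do the two new bonds change? The optimised structures give a synchronicity of 0.99 at the transition state of the ethyl member and a synchronicity of 0.99 at the transition state of the hydrogen member. Beside these stand a synchronicity of 1.00 at the transition state of the phenyl member and a synchronicity of 1.00 at the transition state of the 4-fluorophenyl member.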